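`[H]/[N:2]=[C:6](/[C:9]#C)[NH2:8]`

Bonds N2-C9 and C6-C9 are my starting point in `[H]/[N:2]=[C:6](/[C:9]#C)[NH2:8]>>C#[C:9][NH:2][C-:6]=[NH2+:8]`. N2-C9 forms. C6-C9 breaks. So C9 leaves C6 and ends on N2, and it takes its carbon-carbon triple bond along. That settles the migrating group. Now the rest of the skeleton. C6-N8 rises to a double bond. C6-N2 drops to a single bond. N2 carries one hydrogen on both sides, and N8 carries two on both sides. The product as drawn has a formal negative charge on C6 and a formal positive charge on N8.

Next I fix where the structures come from. The saddle point and the minima on both sides were optimised at B3LYP-D3(BJ)/def2-SVP. Every other level I use is a single point on those structures. At the saddle point, three of the four labelled atoms form a ring, and a bond that changes lies outside it.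

I have three questions. How high is the saddle point? What is the reaction energy between the two ends of the path? How far do those numbers differ from one level to another? A barrier is always a barrier at some level, so I take the levels one at a time, and I begin with the level of the geometry.

Unless something else is named, an energy here is an electronic energy at B3LYP-D3(BJ)/def2-SVP in the gas phase, and a barrier is counted from the minimum at the reactant end of the path. On this path, the saddle point has a barrier of 74.7 kcal/mol in electronic energy above the minimum at the reactant end of the path at B3LYP-D3(BJ)/def2-SVP in the gas phase. The two ends of the path have a reaction energy in electronic energy between the minima at the two ends of the path at B3LYP-D3(BJ)/def2-SVP in the gas phase that comes to 30.2 kcal/mol.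

That is my reference. Now I keep the structures and the basis set, and I leave the dispersion term off. This single point yields a barrier of 74.5 kcal/mol in electronic energy above the minimum at the reactant end of the path at B3LYP/def2-SVP//B3LYP-D3(BJ)/def2-SVP in the gas phase. For the two ends, I get a reaction energy in electronic energy between the minima at the two ends of the path at B3LYP/def2-SVP//B3LYP-D3(BJ)/def2-SVP in the gas phase that comes to 29.6 kcal/mol. I want the shift in the barrier stated plainly. At B3LYP-D3(BJ)/def2-SVP, in electronic energy, the D3(BJ) dispersion term moves the barrier, counted from the minimum at the reactant end of the path, by 0.2 kcal/mol, which counts as about the same.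

One more step. I keep the structures again, and now the functional and the basis set both change. This single point yields a barrier of 80.0 kcal/mol in electronic energy above the minimum at the reactant end of the path at ωB97M-V/def2-TZVP//B3LYP-D3(BJ)/def2-SVP in the gas phase. For the two ends, I get a reaction energy in electronic energy between the minima at the two ends of the path at ωB97M-V/def2-TZVP//B3LYP-D3(BJ)/def2-SVP in the gas phase that comes to 30.9 kcal/mol. Last comes the shift against my reference. Set against B3LYP-D3(BJ)/def2-SVP, ωB97M-V/def2-TZVP//B3LYP-D3(BJ)/def2-SVP raises the barrier, counted from the minimum at the reactant end of the path, by 5.3 kcal/mol, both in electronic energy in the gas phase.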